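Bonds to make and break in `C[C:3]1(C)[S:6][CH:8]=[CH:4][CH:2]=[C:9]1c1ccccc1Cl>>C[C:3](C)=[C:9](c1ccccc1Cl)/[CH:2]=[CH:4]\[CH:8]=[S:6]`: S6-C3 is the one that breaks. As drawn, from left to right, this step is a six-electron ring opening of a 2H-thiopyran, in which the bond from sulfur to the saturated ring carbon breaks, to an open-chain thiocarbonyl compound with a cis middle double bond.

Notes on the reactant, for redrawing it later. The ring has six members, in the order S6, C3, C9, C2, C4, C8, and back to S6. C3 is the saturated ring carbon: it carries two methyl groups on top of its bonds to S6 and C9, and it has no hydrogen. C9 bears the ortho-chlorophenyl group, with chlorine on the aryl carbon next to the one attached to C9, and it is double-bonded to C2. C2, C4 and C8 carry one hydrogen each. The second ring double bond is C4-C8, and S6 sits between C8 and C3 with two single bonds.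

Along the chain from C3 to S6 the double bonds change places. C3-C9 rises to a double bond, C2-C4 rises to a double bond, and S6-C8 rises to a double bond. C9-C2 drops to a single bond, and C4-C8 drops to a single bond. New in the product: an open chain, with S6 as a terminal sulfur bound to C8 alone, and C3 as an alkene carbon holding its two methyl groups. The alkene C3-C9 has four carbon substituents and no hydrogen. The cis double bond is C2-C4, drawn with C9 and C8 on the same side.

B3LYP-D3(BJ)/def2-SVP for energies, geometries and harmonic frequencies alike, an ideal gas at 298.15 K and 1 atm; in this class one molecule passes through the saddle point, and barriers count from the reactant at its lowest located minimum. Three terms lead from the electronic barrier to the free energy of activation: zero-point energy, thermal enthalpy, and minus the temperature times the entropy, each as a change. This step shows 21.7 kcal/mol as electronic barrier and 20.1 kcal/mol in free energy, hence a correction of -1.6 kcal/mol. -0.3 kcal/mol is the entropy term by itself: translation and nearly all rotation of the single molecule carry through to the saddle point unchanged. Among 290 steps of this class the correction runs from -2.0 kcal/mol to -1.2 kcal/mol in four cases of five, with -1.6 kcal/mol as its median; the step told here lies inside that range. Taking 1.6 kcal/mol off the electronic barrier of each of these steps gave the one in free energy to within 0.4 kcal/mol in at least four cases in five: the margin to keep. Checked on this step itself: 20.1 kcal/mol from the rule, 20.1 kcal/mol from the calculation, a distance of 0.0 kcal/mol, inside the margin. With the geometries unchanged, a better level, ωB97M-V/def2-TZVP, gives this step an electronic barrier of 30.0 kcal/mol.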